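Notes to self on the ring closure of `C/[N:9]=[C:2](/C)[C:8](O)=[C:6]=O` to `C[N:9]1[C:6](=O)[C:8](O)=[C:2]1C`. Start with what sits where. N9 carries a methyl group and is double-bonded to C2, which has a methyl group of its own. C2 is joined to C8, and C8 bears a hydroxy group. C8 is double-bonded to C6, the carbon that also holds the terminal oxygen. The chain N9, C2, C8, C6 has four atoms, so joining its ends gives a four-membered ring. N9-C6 forms. C2-N9 drops to a single bond, C8-C2 rises to a double bond, and C8-C6 drops to a single bond. Nothing breaks.

What would one expect from the drawing alone? The forecaster reasoned that the lone pair on nitrogen should add to the ketene carbon while the double bonds shift around the chain. It thought that the two methyl groups lie on opposite sides of the imine double bond, so that the lone pair would have to be turned toward the ketene carbon at some cost. The forecaster judged the ketene carbon to be a good electrophile, which should ease the closure, but it expected the small ring and the lost delocalization of the ketene to keep the climb costly. The forecaster assumed that open chain and ring would be of comparable stability, so the saddle point should sit midway. It also expected the turning of nitrogen and the bond making to merge into a single motion.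

Now along the path, watching the distance between the chain ends. Two conventions: bond orders are Wiberg bond orders in the IAO basis, and what follows is electronic energy at B3LYP-D3(BJ)/def2-SVP in the gas phase wherever nothing else is named, with each barrier counted from the minimum at the reactant end of the path.

Where do the chain ends stand at the start of the stretch? The calculation gives that at 2% of the stretch of the path in which the bonds change the electronic energy at B3LYP-D3(BJ)/def2-SVP in the gas phase is 18.8 kcal/mol above the minimum at the reactant end of the path, with N9-C6 at 2.51 Å (bond order 0.12).

How high is the top? The calculation gives a barrier of 25.3 kcal/mol in electronic energy above the minimum at the reactant end of the path at B3LYP-D3(BJ)/def2-SVP in the gas phase. A single point on the same geometries gives a barrier of 27.9 kcal/mol in electronic energy above the minimum at the reactant end of the path at ωB97M-V/def2-TZVP//B3LYP-D3(BJ)/def2-SVP in the gas phase. On the height, the blind forecast of 28.0 kcal/mol for the barrier in electronic energy above the minimum at the reactant end of the path at B3LYP-D3(BJ)/def2-SVP in the gas phase came out 2.7 kcal/mol too high.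

Where along the stretch is that top? According to the calculation, the transition state lies at 24% of the stretch of the path in which the bonds change. On its position, the blind forecast that the transition state would be central does not hold: judged by how far the bond changes have come, the transition state is early.

Next thing to look at is the closed ring at the product end. There the calculation gives that at 100% of the stretch of the path in which the bonds change the electronic energy at B3LYP-D3(BJ)/def2-SVP in the gas phase is -2.7 kcal/mol above the minimum at the reactant end of the path, with N9-C6 at 1.47 Å (bond order 0.93).

Last question, how the bond changes are spread along the way: the blind forecast that the path would run in one stage holds: along the path the bonds change in one stage.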